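How far can one get with this step from the drawn structures alone, on its geometry and on its barrier?

Start with what the forecaster could see: the two structures and the bonds that change. What it could not see was any number of the calculation. So let us read the drawing as it did, follow its reasoning, and then open the calculation one item at a time.

The step as drawn is `O=CC[C:3](=[O:8])[CH2:9][SiH3:2]>>O=CC[C:3]([O:8][SiH3:2])=[CH2:9]`.

As drawn, from left to right, this step is a 1,3-shift of a silyl group from carbon to oxygen.

Read the left side slowly. C9 is a methylene carbon that holds Si2 and is bonded to C3. C3 holds O8 by a double bond and also carries a short chain ending in an aldehyde group. On the right side, Si2 sits on O8, C3 holds C9 by a double bond, and the chain is unchanged. The bond Si2-O8 forms and the bond Si2-C9 breaks. In the same step C3-O8 drops to a single bond and C9-C3 rises to a double bond.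

The forecaster pictured Si2 bridging C9 and O8 at the saddle point. It expected silicon to lie roughly midway between these two atoms. It expected both partial bonds to be stretched beyond their normal lengths. The forming bond should be stretched past a normal silicon-oxygen single bond. The forecaster reasoned that bond breaking and bond making would be comparably advanced. It thought that the new carbon-carbon double bond would be only partly developed. The forecaster concluded that the transition state would be central.

For the energy, the forecaster reasoned that silicon tolerates this kind of bridging reasonably well. It judged the trigonal bipyramidal arrangement at silicon to be awkward. It thought that the carbon that silicon leaves and the oxygen would both sit in uncomfortable positions. It expected an uncatalyzed thermal shift of this simple silyl group to pay for that awkward passage.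

Now to the calculation, beginning with the breaking bond. The path starts with Si2-C9 measuring 1.90 Å at the reactant end of the path. The optimised saddle point has Si2-C9 measuring 2.26 Å at the transition state. The forecast of 2.25 Å for Si2-C9 came out 0.01 Å too short, which counts as a hit.

Turn to the forming bond, and look at its far end of the path. There the structure has Si2-O8 measuring 1.69 Å at the product end of the path. The saddle point itself carries Si2-O8 measuring 1.94 Å at the transition state. The forecast of 1.95 Å for Si2-O8 came out 0.01 Å too long, which counts as a hit.

Lengths alone leave open how far each bond has come, so we need a second measure. By bond order is meant the Wiberg bond order in the IAO basis, by charge the IAO charge, at B3LYP-D3(BJ)/def2-SVP. The two bonds at silicon show Si2-O8 with a bond order of 0.43 at the transition state and Si2-C9 with a bond order of 0.41. Across C3 the same structure has C9-C3 with a bond order of 1.38 and C3-O8 with a bond order of 1.36.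

Next, the charges on the two atoms that meet. The reactant end of the path has Si2 with a charge of 0.63 e at the reactant end of the path and O8 with a charge of -0.40 e. The transition state has Si2 with a charge of 0.76 e at the transition state and O8 with a charge of -0.51 e.

Now put the bond orders on a common scale. Si2-O8 stands at 54% of its change in bond order, and Si2-C9 stands at 55% of its change in bond order. The blind forecast that the transition state would be central holds: the transition state is central. At the transition state, Si2-C9 and Si2-O8 are about equally far along, and along the path the bonds change in one stage.

That leaves the energy, which we have kept for the end. Barriers are counted from the reactant at its lowest located minimum; unless something else is named they are given in electronic energy, in the gas phase, at ωB97X-D/def2-TZVP//B3LYP-D3(BJ)/def2-SVP. The step as a whole comes with a -5.3 kcal/mol reaction energy in electronic energy between the separate, relaxed molecules of the two sides at ωB97X-D/def2-TZVP//B3LYP-D3(BJ)/def2-SVP in the gas phase. The climb to the saddle point comes out as a barrier in electronic energy above the reactant at its lowest located minimum at ωB97X-D/def2-TZVP//B3LYP-D3(BJ)/def2-SVP in the gas phase that comes to 31.5 kcal/mol. The blind forecast of 34.0 kcal/mol for the barrier in electronic energy above the reactant at its lowest located minimum at ωB97X-D/def2-TZVP//B3LYP-D3(BJ)/def2-SVP in the gas phase came out 2.5 kcal/mol too high.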